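`FC(F)(F)[C:8]#[N+:1][S-:4].CC[C:3](C1CC1)=[O:5]`

The bonds to be made are C8-O5 and S4-C3, in the reaction `FC(F)(F)[C:8]#[N+:1][S-:4].CC[C:3](C1CC1)=[O:5]>>CC[C@:3]1(C2CC2)[S:4][N:1]=[C:8](C(F)(F)F)[O:5]1`. As drawn, from left to right, this step is a 1,3-dipolar cycloaddition of a nitrile sulfide to a carbonyl group. In the nitrile sulfide `FC(F)(F)[C:8]#[N+:1][S-:4]`, a triple bond joins C8 to N1. C8 bears the trifluoromethyl group, N1 carries a formal positive charge, and S4, bonded to N1 alone, carries a formal negative charge. The other reactant, `CC[C:3](=[O:5])C1CC1`, is a ketone: C3 holds the double bond to O5 and bears an ethyl group and a cyclopropyl group. In the product `CC[C@@:3]1(C2CC2)[O:5][C:8](C(F)(F)F)=[N:1][S:4]1`, O5 is joined to C8 and S4 to C3, which closes a five-membered ring of C3, S4, N1, C8 and O5. C8-N1 is drawn there as a double bond, and O5-C3 drops to a single bond. Neither N1 nor S4 carries a formal charge in the product. C3 has four different substituents in the product, S4, O5, the ethyl group and the cyclopropyl group, and is drawn with one configuration. Each barrier stands above the separated molecules; every structure stays as optimised in the gas phase; a solvent model changes the energy alone; one level serves throughout, B3LYP-D3(BJ)/def2-SVP, and the energies are electronic. This step's barrier is 3.7 kcal/mol in the gas phase and 5.0 kcal/mol in a conductor-like polarizable continuum model of toluene; the shift with the change of medium is +1.3 kcal/mol. Taking the 52 counted steps of the class together, a median shift of +1.9 kcal/mol is found, and a span of +1.2 kcal/mol to +2.7 kcal/mol for eight of ten; this step, itself counted, lies within that span. When a further step of the class is taken up, to get the barrier in the conductor-like model of toluene, add 1.9 kcal/mol to the one in the gas phase; the margin that goes with the estimate is 0.8 kcal/mol (so far does the span reach from its median); the margin is on the shift alone, not on how true the continuum model is. For the step at hand, 3.7 kcal/mol plus 1.9 kcal/mol gives 5.6 kcal/mol; in the conductor-like model of toluene the calculation finds 5.0 kcal/mol; the two lie 0.6 kcal/mol apart, inside the margin; had nothing been added, 1.3 kcal/mol would lie between the two.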